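What happens to the atoms in this step, and what can it tell me about a further step of its class?

Take the reacting atoms as they are drawn in the reactant, `C/[CH:2]=[CH:9]/[CH2:7][SiH2:3]c1ccncc1`: C2 carries a methyl group and one hydrogen, C9 carries one hydrogen, and C7 is a methylene carbon joined to the silicon atom Si3. The product is `C[C@@H:2]([CH:9]=[CH2:7])[SiH2:3]c1ccncc1`. The step drawn here, read from left to right, is a 1,3-silyl shift of an allylsilane.

Now read each side in turn. The reactant has a chain of four carbons, with its double bond between C2 and C9, drawn trans: the methyl group stands on one side of that bond and C7 on the other. Si3 bears two hydrogens and a pyridine ring, and it is attached to the ring carbon opposite the ring nitrogen. In the product, C2 carries four different groups: the methyl group, a hydrogen, Si3 and C9. This makes C2 a stereocentre, and one configuration is drawn. C9 and C7 make up a vinyl group, with C7 as its methylene end. The new bond on the product side is Si3-C2, and the bond gone from the reactant is Si3-C7. C7-C9 rises to a double bond, and C9-C2 drops to a single bond.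

All energies are electronic energies in the gas phase; each reaction energy is taken between the reactant and the product, each at its lowest located minimum; both levels are run on one set of geometries, from B3LYP-D3(BJ)/def2-SVP. This step's reaction energy reads 4.8 kcal/mol at B3LYP/def2-SVP and 4.0 kcal/mol at B3LYP-D3(BJ)/def2-SVP: the reaction energy shifts by -0.8 kcal/mol. Over 227 counted steps of this class, the median shift is -2.0 kcal/mol and eight of ten fall between -2.8 kcal/mol and -0.7 kcal/mol; among those counted, this step lies inside that span. Given a further step of the class, take 2.0 kcal/mol off its reaction energy at B3LYP/def2-SVP to estimate the one at B3LYP-D3(BJ)/def2-SVP, give or take 1.3 kcal/mol, that span's farthest reach from its median; such a margin covers the move from one level to the other and says nothing of the error left at the second. Applied to this step, the rule turns 4.8 kcal/mol into 2.8 kcal/mol (less 2.0 kcal/mol), where B3LYP-D3(BJ)/def2-SVP gives 4.0 kcal/mol; the two values lie 1.2 kcal/mol apart, inside the margin.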